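Problem. For the addition `C[CH:7]=[CH2:5].N[NH:8][CH:4]=O>>C[C@H:7]([CH:4]=O)[CH2:5][NH:8]N`, how high is the barrier, and where does the transition state lie between reactants and product? Barriers are counted from the separate reactants, each as the data set optimised it on its own; unless something else is named they are given in electronic energy, in the gas phase, at B3LYP-D3/TZVP. The energies are the RGD1 data set's own, at B3LYP-D3/TZVP; the set assigned the saddle point to this reaction with a trained classifier and reports no path followed from it at a DFT level; bond orders and charges are ours, at B3LYP-D3(BJ)/def2-SVP on the data set's geometries.

Solution. Read the structures side by side. The reactants are the alkene `C[CH:7]=[CH2:5]` and the formyl hydrazine `N[NH:8][CH:4]=O`. In the alkene, C7 carries the methyl group and C5 is the methylene carbon. In the hydrazine, N8 is bonded to the formyl carbon C4 and to the amino nitrogen. In the product `C[C@H:7]([CH:4]=O)[CH2:5][NH:8]N`, the formyl group stands on C7 and the hydrazine nitrogen N8 stands on C5. So two bonds are new and one is gone: C7-C4 forms, C5-N8 forms, and N8-C4 breaks. The double bond C7-C5 drops to a single bond. The four atoms C7, C5, N8 and C4 make up a ring of four at the saddle point, and the amide bond is laid open over the alkene.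

Three questions remain. How close have the partners come at the saddle point? How much of its change has each bond made there? How high is the climb, and what does the product side return?

On the geometry, the calculation gives lengths of 1.93 Å for C7-C4 and 1.98 Å for C5-N8 and 1.56 Å for N8-C4 at the transition state.

For the bonding, by bond order is meant the Wiberg bond order in the IAO basis, by charge the IAO charge, at B3LYP-D3(BJ)/def2-SVP on the data set's geometries. The calculation gives a bond order of 0.48 for C7-C4 at the transition state and a bond order of 0.45 for C5-N8. The breaking bond shows a bond order of 0.81 for N8-C4, and the former double bond shows a bond order of 1.30 for C7-C5. On the share of change in each: C7-C4 has made 49% of its change in bond order, C5-N8 has made 44% of its change in bond order, and N8-C4 has made 35% of its change in bond order. On the average, the three forming and breaking bonds have made 42% of their change in bond order on average. As to the position, the transition state is central.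

How is the charge spread over the ring of four? On the hydrazine side the calculation gives a charge of 0.26 e on C4 at the transition state and a charge of -0.22 e on N8. On the alkene side it gives a charge of -0.11 e on C5 and a charge of -0.23 e on C7.

Now the energies. For the forward direction the calculation gives a barrier of 54.0 kcal/mol in electronic energy at B3LYP-D3/TZVP in the gas phase (above the separate reactants, each as the data set optimised it on its own). Between the two sides it gives a reaction energy of -0.6 kcal/mol in electronic energy at B3LYP-D3/TZVP in the gas phase (between the molecules of the two sides, each as the data set optimised it on its own). For the back reaction it gives a 54.6 kcal/mol reverse barrier in electronic energy at B3LYP-D3/TZVP in the gas phase (above the product as the data set optimised it on its own).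

The answer: a barrier of 54.0 kcal/mol in electronic energy at B3LYP-D3/TZVP in the gas phase (above the separate reactants, each as the data set optimised it on its own); a central transition state.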